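What can be read off the drawings before any number is asked for? The methyl member starts as `C[c:7]1[n:9]o[c:8](N)[c:3]1C` and ends as `C[C:7]1=[C:3](C)[C@@:8]2(N)O[N:9]12`; the hydrogen member starts as `C[c:7]1[n:9]o[c:8](N)[cH:3]1` and ends as `C[C:7]1=[CH:3][C:8]2(N)O[N:9]12`. In both, a five-membered ring holds C7, N9, an oxygen atom, C8 and C3. C7 bears a methyl group and C8 bears an amino group. The new bond C8-N9 forms across the ring, and it closes a three-membered ring with the oxygen atom and a four-membered ring with C7 and C3. C8, once trigonal, ends with four single bonds.

Where does the one change sit? It sits on C3, which bears a methyl group in one member and a hydrogen atom in the other. C3 gets no new partner. It is bonded to C8, an end of the new bond, and to C7, the neighbour of N9.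

What would one expect from that alone? The forecaster reasoned that the methyl group on C3 is pressed from both sides in the flat reactant, by the methyl group on C7 and by the amino group on C8. It reasoned that the amino group would swing aside as C8 becomes pyramidal, and that the outer angles at C3 would open as the ring contracts. The methyl group should then find room on the way up. The forecaster thought that the methyl group would also support the double bond localizing between C7 and C3. It expected these effects to outweigh whatever the methyl group costs at the transition state.

What has to be fixed before an energy can be quoted? The convention: unless something else is named, an energy here is an electronic energy at ωB97M-V/def2-TZVP on geometries from B3LYP-D3(BJ)/def2-SVP in the gas phase, and a barrier is counted from the minimum at the reactant end of the path. How high is the climb in each member? On the barriers, the blind forecast that the methyl member would have the lower barrier does not hold: the barrier in electronic energy above the minimum at the reactant end of the path at ωB97M-V/def2-TZVP//B3LYP-D3(BJ)/def2-SVP in the gas phase for the hydrogen member, 76.8 kcal/mol, and that for the methyl member, 76.2 kcal/mol, are about the same. For the gap itself, the barrier in electronic energy above the minimum at the reactant end of the path at ωB97M-V/def2-TZVP//B3LYP-D3(BJ)/def2-SVP in the gas phase of the methyl member and that of the hydrogen member lie 0.6 kcal/mol apart, which counts as about the same.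

What do the two transition states look like? As to their place on the path, the transition state is central in both members. A word on the measures used next: the charges are IAO charges and the bond orders are of Wiberg's kind, in the IAO basis, at B3LYP-D3(BJ)/def2-SVP. With these measures, the two members are about the same in the share of its change in bond order that C8-N9 has made, the charge on C8 and the charge on N9, all at the transition state.

Where does the step end? At the product side, the reaction energy in electronic energy between the minima at the two ends of the path at ωB97M-V/def2-TZVP//B3LYP-D3(BJ)/def2-SVP in the gas phase for the hydrogen member, 67.0 kcal/mol, is higher than that for the methyl member, 63.8 kcal/mol.

What does the geometry's own level say of the climb? For one member the calculation gives a barrier for the methyl member of 79.3 kcal/mol in electronic energy above the minimum at the reactant end of the path at B3LYP-D3(BJ)/def2-SVP in the gas phase. For the other it gives a barrier for the hydrogen member of 80.4 kcal/mol in electronic energy above the minimum at the reactant end of the path at B3LYP-D3(BJ)/def2-SVP in the gas phase.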